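`O=[c:5]1[o:3][n:9][c:2](-[c:4]2ccccc2Cc2ccccc2)[o:1]1>>O=[C:5]=[O:3].c1ccc(Cc2cccc[c:4]2[N:9]=[C:2]=[O:1])cc1`

`O=[c:5]1[o:3][n:9][c:2](-[c:4]2ccccc2OC(F)(F)F)[o:1]1>>O=[C:5]=[O:3].FC(F)(F)Oc1cccc[c:4]1[N:9]=[C:2]=[O:1]`

One class holds both reactions shown: taken from left to right as drawn, either one is a loss of carbon dioxide from a dioxazolone to an isocyanate (the Lossen type).

In both the benzyl member and the trifluoromethoxy member, the left-hand side is one molecule, a five-membered dioxazolone ring that carries a benzene ring, and the right-hand side is two molecules, carbon dioxide and an aryl isocyanate. The dioxazolone ring runs through C5, O3, N9, C2 and O1; C5 bears a carbonyl oxygen outside the ring, and C2 is joined to the benzene ring at C4. On the right-hand side, carbon dioxide consists of C5, O3 and that carbonyl oxygen, and the isocyanate has N9 on C4, with C2 between N9 and O1. The bond C4-N9 forms, a bond that the left-hand side does not have. C4-C2 breaks, N9-O3 breaks and C5-O1 breaks. C2-O1 rises to a double bond, and O3-C5 rises to a double bond. The one group that is changed stands on the benzene ring: the benzyl member carries a benzyl group, a methylene carbon bearing a phenyl ring, and the trifluoromethoxy member a trifluoromethoxy group, an oxygen bearing a carbon with three fluorine atoms. On both sides of each reaction this group sits on the ring carbon next to C4, the atom that bears C2 on the left-hand side and N9 on the right-hand side. The group is bonded to none of the labelled atoms.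

The reaction energies compared are electronic ones, for the gas phase; the four numbers rest on the structures optimised at B3LYP-D3(BJ)/def2-SVP; lower means further towards the negative; at 1.0 kcal/mol or less apart, two reaction energies are too close to call; a reaction energy is, for both members, the difference between the separate, relaxed molecules of the two sides, left-hand side subtracted from right-hand side. The benzyl member has a reaction energy of -47.5 kcal/mol at B3LYP/def2-SVP, the trifluoromethoxy member one of -48.7 kcal/mol, so that the trifluoromethoxy member lies 1.2 kcal/mol lower. Taken at B3LYP-D3(BJ)/def2-SVP, the reaction energy is -42.9 kcal/mol in the benzyl member's case and -45.5 kcal/mol in the trifluoromethoxy member's; the trifluoromethoxy member's reaction energy is the lower of the two, by 2.6 kcal/mol. Subtracting the benzyl member's reaction energy from the trifluoromethoxy member's gives the energy of a formal exchange: the trifluoromethoxy member's reaction forwards, the benzyl member's backwards. The benzyl member's reaction energy shifts by +4.6 kcal/mol between B3LYP/def2-SVP and B3LYP-D3(BJ)/def2-SVP; the trifluoromethoxy member's shifts by +3.2 kcal/mol; the difference between the two changes by 1.4 kcal/mol, from -1.2 kcal/mol to -2.6 kcal/mol. In this class, where 269 pairs of 190 reactions are counted, a pair's difference changes by a median of 0.1 kcal/mol, against 3.5 kcal/mol for a reaction energy alone, both as sizes; in eight pairs out of ten the change is 0.3 kcal/mol or less; a lower member is named at B3LYP/def2-SVP in 106 pairs; at B3LYP-D3(BJ)/def2-SVP that member stays lower in 96, gives way in none, and the call is too close in 10; this pair is part of that count. For one more pair from the class, the difference at B3LYP/def2-SVP serves as the estimate at B3LYP-D3(BJ)/def2-SVP, to within 0.3 kcal/mol eight times out of ten; of the 106 ranked pairs the ranking survives in 96; for a single reaction energy the median shift is 3.5 kcal/mol, two times the difference's 0.1 kcal/mol or more; the 0.3 kcal/mol reflects how the differences scatter, not how accurate either level is. For this pair the rule is off by 1.4 kcal/mol, a miss outside the 0.3 kcal/mol that covers eight pairs in ten; the ranking is the same both times: the trifluoromethoxy member lies lower at B3LYP/def2-SVP and at B3LYP-D3(BJ)/def2-SVP.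

How often such an estimate holds was counted on some computed cases of the class; for further cases it may hold less often.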